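In `C[CH:4]=[N+:3]=[N-:6].c1coc([C:9]#[CH:1])n1>>C[C@H:4]1[N:3]=[N:6][C:9](c2ncco2)=[CH:1]1`, two bonds have to be made, C4-C1 and N6-C9. As drawn, from left to right, this step is a 1,3-dipolar cycloaddition of a diazo compound to an alkyne. On the left stands diazoethane, `C[CH:4]=[N+:3]=[N-:6]`: C4 carries a methyl group and one hydrogen and is doubly bonded to N3, which bears the formal positive charge, while N6 at the end of the chain bears the formal negative charge. Its partner, `[CH:1]#[C:9]c1ncco1`, is an oxazole ring with an ethynyl group on the ring carbon between nitrogen and oxygen; within that group, C9 is joined to the ring, C1 carries one hydrogen, and C1-C9 is a triple bond. On the right stands one neutral molecule, `C[C@@H:4]1[CH:1]=[C:9](c2ncco2)[N:6]=[N:3]1`, with a five-membered ring of three carbons and two adjacent nitrogens. The new bond C4-C1 joins the carbon bearing the methyl group to the alkyne carbon bearing hydrogen, and the new bond N6-C9 joins the end nitrogen to the carbon bearing the oxazole ring. No bond is gone on the product side. C4-N3 drops to a single bond, and C1-C9 is drawn double in the new ring. N3 and N6 are doubly bonded and carry no formal charge. C4 has four single bonds, to the methyl group, hydrogen, N3 and C1, and is drawn as a stereocentre. Both levels are run on one set of geometries, from B3LYP-D3(BJ)/def2-SVP; a reaction energy is the difference between the separate, relaxed molecules of the two sides; the comparison is of electronic energies in the gas phase. For this step the calculation gives a reaction energy of -58.5 kcal/mol at B3LYP-D3(BJ)/def2-SVP and of -53.9 kcal/mol at B3LYP-D3(BJ)/def2-TZVP, a shift of +4.6 kcal/mol. In this class, with 479 steps counted, the median shift is +5.4 kcal/mol and eight of ten fall between +4.5 kcal/mol and +7.5 kcal/mol; among those counted, this step lies inside that span. With a further step of this class in hand, the reaction energy at B3LYP-D3(BJ)/def2-TZVP is estimated as the one at B3LYP-D3(BJ)/def2-SVP plus 5.4 kcal/mol, give or take 2.1 kcal/mol, that span's farthest reach from its median; the margin is on the shift between the two levels alone, not on how accurate either level is. For this step the rule yields -58.5 kcal/mol plus 5.4 kcal/mol, that is -53.1 kcal/mol; at B3LYP-D3(BJ)/def2-TZVP the calculation gives -53.9 kcal/mol, a gap of 0.8 kcal/mol, inside the margin.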